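`C[SiH:7](C)[O:8]/[CH:6]=[CH:3]\[CH:9]=[N:1]\c1ccncc1`

A: Start with the left side. The silicon carries two methyl groups and a hydrogen, and it sits on O8. O8 is bonded to C6, C6 is double-bonded to C3, and C3 is joined to C9. C9 is double-bonded to N1, and N1 carries a pyridyl ring. So a chain of three carbons runs between the oxygen and the nitrogen.

B: And the right side? Draw the whole step.

A: Here it is: `C[SiH:7](C)[O:8]/[CH:6]=[CH:3]\[CH:9]=[N:1]\c1ccncc1>>C[SiH:7](C)[N:1](c1ccncc1)/[CH:9]=[CH:3]\[CH:6]=[O:8]`. The silicon now sits on N1, which still carries its ring, and O8 is double-bonded to C6.

B: Then go through the bonds that change.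

A: N1-Si7 forms and O8-Si7 breaks. C9-C3 rises to a double bond, and so does C6-O8. N1-C9 drops to a single bond, and so does C3-C6.

A: As drawn, from left to right, this step is a 1,5-shift of a silyl group from oxygen to nitrogen.

B: How high is the barrier, then? From which starting point is it counted, and how does the number move from one level of theory to another?

A: Take the convention for the count: unless something else is named, an energy here is an electronic energy at ωB97M-V/def2-TZVP on geometries from B3LYP-D3(BJ)/def2-SVP in the gas phase, and a barrier is counted from the reactant at its lowest located minimum. The saddle point of this step stands at a barrier of 7.6 kcal/mol in electronic energy above the reactant at its lowest located minimum at ωB97M-V/def2-TZVP//B3LYP-D3(BJ)/def2-SVP in the gas phase.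

B: What does the count look like from the minimum at the reactant end of the path?

A: There the calculation has a barrier of 7.6 kcal/mol in electronic energy above the minimum at the reactant end of the path at ωB97M-V/def2-TZVP//B3LYP-D3(BJ)/def2-SVP in the gas phase.

B: Now keep the geometries and change the level. What comes out?

A: Keeping the structures of the saddle point and of the minima on both sides as B3LYP-D3(BJ)/def2-SVP gave them, the barrier in electronic energy above the reactant at its lowest located minimum in the gas phase is 8.1 kcal/mol at B3LYP-D3(BJ)/def2-SVP, 9.1 kcal/mol at M06-2X/6-311+G(d,p), 9.4 kcal/mol at M06-2X/def2-TZVP, 5.9 kcal/mol at PBE0-D3(BJ)/def2-SVP and 7.6 kcal/mol at ωB97M-V/def2-TZVP.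

B: And measured against the level that supplied those geometries?

A: Set against B3LYP-D3(BJ)/def2-SVP, M06-2X/def2-TZVP//B3LYP-D3(BJ)/def2-SVP raises the barrier, counted from the reactant at its lowest located minimum, by 1.3 kcal/mol, both in electronic energy in the gas phase. Next, set against B3LYP-D3(BJ)/def2-SVP, PBE0-D3(BJ)/def2-SVP//B3LYP-D3(BJ)/def2-SVP lowers the barrier, counted from the reactant at its lowest located minimum, by 2.2 kcal/mol, both in electronic energy in the gas phase.

B: Where does the step lead?

A: The path ends with a 3.3 kcal/mol reaction energy in electronic energy between the minima at the two ends of the path at ωB97M-V/def2-TZVP//B3LYP-D3(BJ)/def2-SVP in the gas phase. The same two minima show a 2.7 kcal/mol reaction energy in electronic energy between the minima at the two ends of the path at B3LYP-D3(BJ)/def2-SVP in the gas phase.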